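The groups on the reacting atoms come first, read from the drawing: `C[C:6](C)=[N:8][CH:1](C)[C:7](N)=O>>C[C:6](C)=[N+:8]([C:7](N)=O)[CH-:1]C`. Sorted by what happens to the bonds, this step stands with steps that start from one molecule, from two public data sets, recomputed alike, in which likewise a carbon-nitrogen bond forms and a carbon-carbon bond breaks. The class takes in which changing bonds share an atom and leaves out all else in a structure; in size the members go up to 10 non-hydrogen atoms.

What is the reactant? It is an imine that also carries a primary amide group. C6 is the imine carbon, with two methyl groups and a double bond to N8. N8 has a single bond to C1, and C1 carries one hydrogen, one methyl group and C7. C7 is the carbonyl carbon of the amide, and it holds the oxygen and the amino group. C1 therefore links the imine nitrogen to the amide.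

Which bonds change? C1-C7 breaks and C7-N8 forms, so the amide carbon passes from C1 to its neighbour N8. At the saddle point C1, C7 and N8 form a ring of three atoms, and C6 lies outside it.

What is new in the product? The new bond C7-N8 gives N8 three carbon neighbours, C1, C6 and C7, and a formal positive charge. C1 now bears a formal negative charge, and its bond to the amide carbon is gone. The product is an isomer of the reactant and neutral overall.

Gas phase, electronic energies, barriers from the minimum at the reactant end of the path; the geometries come from B3LYP-D3(BJ)/def2-SVP.

This step's barrier reads 66.8 kcal/mol at M06-2X/def2-TZVP and 69.1 kcal/mol at ωB97M-V/def2-TZVP, a move by +2.3 kcal/mol. The 297 steps of its class computed alike show -0.6 kcal/mol in the median for that change, eight of ten between -1.4 kcal/mol and +2.3 kcal/mol: this step lies at the upper edge of that span. Here the allowance outweighs the class's median move, -0.6 kcal/mol; the barrier at ωB97M-V/def2-TZVP of a next step computed alike is estimated by its barrier at M06-2X/def2-TZVP with the class's median added, give or take 2.9 kcal/mol: the sum lay that near in eight of ten or more of the steps counted. 2.3 kcal/mol is this step's miss with nothing added, 2.9 kcal/mol its miss with the median added (66.8 kcal/mol gives 66.2 kcal/mol, against 69.1 kcal/mol at ωB97M-V/def2-TZVP); the second is within the allowance; for this one step adding the median widens the miss. This step belongs to the 297 steps counted.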